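How high is the barrier of the step `[CH3:5][OH:8].COC(=O)CC(C)(C)[CH:6]=[O:4]>>[CH2:5]=[O:8].COC(=O)CC(C)(C)[CH2:6][OH:4]`, and which numbers can rightly be quoted for it?

Two bonds have to form, H5-C6 and H8-O4, and two have to break, H5-C5 and O8-H8. H5 moves from C5 to C6, and H8 moves from O8 to O4. In the drawing, C5-O8 rises to a double bond and C6-O4 drops to a single bond. The step drawn here, read from left to right, is an uncatalysed transfer of two hydrogens from an alcohol to a carbonyl group. How high does the saddle point of this transfer stand, in which kind of energy, and counted from where?

What follows is electronic energy at ωB97M-V/def2-TZVP on geometries from B3LYP-D3(BJ)/def2-SVP in the gas phase wherever nothing else is named, with each barrier counted from the separated molecules. The bare electronic energy opens the series: the calculation finds a 28.4 kcal/mol barrier in electronic energy above the separated molecules at ωB97M-V/def2-TZVP//B3LYP-D3(BJ)/def2-SVP in the gas phase. Zero-point energy enters next, and the saddle point then carries a 26.7 kcal/mol barrier in electronic energy with zero-point energy above the separated molecules at ωB97M-V/def2-TZVP//B3LYP-D3(BJ)/def2-SVP in the gas phase.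

The enthalpy of activation is the enthalpy of the saddle point minus that of the starting point of the count: electronic energy plus zero-point and thermal energy plus the pressure-volume term. For this kind of energy the step has a 25.3 kcal/mol barrier in enthalpy above the separated molecules at ωB97M-V/def2-TZVP//B3LYP-D3(BJ)/def2-SVP in the gas phase.

Free energy is the next kind, and its harmonic form gives a 40.1 kcal/mol barrier in free energy (harmonic, 1 atm) above the separated molecules at ωB97M-V/def2-TZVP//B3LYP-D3(BJ)/def2-SVP in the gas phase. With the low modes treated after Grimme, the count stands at a 39.9 kcal/mol barrier in free energy (low modes after Grimme, 1 atm) above the separated molecules at ωB97M-V/def2-TZVP//B3LYP-D3(BJ)/def2-SVP in the gas phase. The standard state remains to be chosen. The harmonic form at the other standard state comes to a 38.2 kcal/mol barrier in free energy (harmonic, 1 M) above the separated molecules at ωB97M-V/def2-TZVP//B3LYP-D3(BJ)/def2-SVP in the gas phase. The Grimme treatment at that standard state comes to a 38.0 kcal/mol barrier in free energy (low modes after Grimme, 1 M) above the separated molecules at ωB97M-V/def2-TZVP//B3LYP-D3(BJ)/def2-SVP in the gas phase.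

From where else can the count start? The calculation has a 37.6 kcal/mol barrier in electronic energy above the complex of the two partners at ωB97M-V/def2-TZVP//B3LYP-D3(BJ)/def2-SVP in the gas phase. For enthalpy this zero carries a 32.8 kcal/mol barrier in enthalpy above the complex of the two partners at ωB97M-V/def2-TZVP//B3LYP-D3(BJ)/def2-SVP in the gas phase. Free energy with the low modes after Grimme brings a 36.6 kcal/mol barrier in free energy (low modes after Grimme, 1 atm) above the complex of the two partners at ωB97M-V/def2-TZVP//B3LYP-D3(BJ)/def2-SVP in the gas phase.

How far apart do the two zeros lie with the functional that supplied the geometries? Counted from the complex of the two partners the barrier in electronic energy at B3LYP-D3(BJ)/def2-SVP in the gas phase is 13.2 kcal/mol higher than counted from the separated molecules. The depth of the complex is no sharp number here: in a double-zeta basis close partners borrow each other's basis functions, and that lowers both the complex and the transition state by a few kcal/mol against the separated molecules.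

Where does the step lead? The step has a reaction energy in electronic energy between the minima at the two ends of the path at ωB97M-V/def2-TZVP//B3LYP-D3(BJ)/def2-SVP in the gas phase that comes to 6.8 kcal/mol. The path has a reaction energy in electronic energy between the minima at the two ends of the path at B3LYP-D3(BJ)/def2-SVP in the gas phase that comes to 7.5 kcal/mol.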